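`CC(C)(C)O/[CH:3]=[CH:2]/[CH:5]=[CH:1]\[CH:9]=[CH2:6]`

Which bonds, among C6-C3, C9-C1, C5-C2, C6-C9, C1-C5 and C2-C3, have to be made and broken in `CC(C)(C)O/[CH:3]=[CH:2]/[CH:5]=[CH:1]\[CH:9]=[CH2:6]>>CC(C)(C)O[C@H:3]1[CH2:6][CH:9]=[CH:1][CH:5]=[CH:2]1`? The step drawn here, read from left to right, is a 6 pi electrocyclic ring closure.

What is the reactant? It is an open chain of six carbons, running C3, C2, C5, C1, C9, C6, with three double bonds in alternation: C3 to C2, C5 to C1 and C9 to C6. As drawn, the double bond between C5 and C1 is cis, and across the double bond between C3 and C2 the oxygen stands trans to C5.

What sits at the two ends of the chain? C6 is a methylene end with two hydrogens and no substituent. C3 bears one hydrogen and a tert-butoxy group, joined through its oxygen. The four inner carbons each carry one hydrogen and nothing else. The new bond therefore joins a bare end to an end that carries oxygen.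

Which bonds change, and how? One bond forms: C6-C3 closes between the two chain ends. None breaks. C2-C3, C1-C5 and C6-C9 each drop to a single bond. C5-C2 and C9-C1 each rise to a double bond. The carbon-oxygen bond at C3 and the tert-butyl group, three methyl groups on one carbon, take part in none of these changes.

What is new in the product? It has a six-membered carbon ring. C3 is now a ring carbon and a stereocentre, bearing its hydrogen and the tert-butoxy group, and C6 is a ring methylene.

Gas phase, electronic energies, barriers from the reactant at its lowest located minimum; the geometries come from B3LYP-D3(BJ)/def2-SVP. 29.7 kcal/mol at B3LYP/def2-SVP, 26.3 kcal/mol at B3LYP-D3(BJ)/def2-SVP: this step's barrier moves by -3.4 kcal/mol between the two. Eight of ten of the 171 steps of its class computed alike show a move between -3.3 kcal/mol and -1.0 kcal/mol, with a median of -1.5 kcal/mol: this step lies under the lower end of that span. The barrier at B3LYP/def2-SVP with the class's median added came within 1.8 kcal/mol of the barrier at B3LYP-D3(BJ)/def2-SVP in eight of ten or more of these steps: allow for as much on a next step of the class. This step's own sum, 28.2 kcal/mol, misses its barrier at B3LYP-D3(BJ)/def2-SVP by 1.9 kcal/mol: more than the allowance.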